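`C1C[N+:8]([O-:2])=[CH:9]C1.COC(=O)C[C:3]#[CH:5]>>COC(=O)C[C:3]1=[CH:5][C@@H:9]2CCC[N:8]2[O:2]1`

`C1C[N+:8]([O-:2])=[CH:9]C1.FC(F)[C:3]#[CH:5]>>FC(F)[C:3]1=[CH:5][C@@H:9]2CCC[N:8]2[O:2]1`

The pair shown is made of two reactions of a single class: each time, from left to right as drawn, a 1,3-dipolar cycloaddition of a nitrone to an alkyne.

The two reactions differ in one group, the one on C3: a (methoxycarbonyl)methyl group in the (methoxycarbonyl)methyl member, a difluoromethyl group in the difluoromethyl member. On the left-hand side of each stand two molecules. One is the same cyclic nitrone in both members, with a ring of five atoms in which N8 carries O2 and is double-bonded to C9; N8 bears a positive and O2 a negative formal charge. The other is a terminal alkyne, with a hydrogen on C5 and the varied group on C3. On the right-hand side stands one molecule, a bicycle in which a new ring of five atoms, made up of O2, C3, C5, C9 and N8, shares the C9-N8 bond with the old ring, and the formal charges are gone. In both members, C9-C5 and O2-C3 form, C9-N8 drops to a single bond and C5-C3 drops to a double bond; no bond between labelled atoms breaks. The varied group sits directly on C3, an atom whose bonds change: on the left-hand side an alkyne carbon, on the right-hand side a ring carbon bonded to O2.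

The same structures, those optimised at B3LYP-D3(BJ)/def2-SVP, are used at both levels; the four reaction energies are electronic energies, computed for the gas phase; lower means more negative or less positive, and a lower member is named only where the two differ by more than 1.0 kcal/mol; a reaction energy is, for both members, the difference between the separate, relaxed molecules of the two sides, left-hand side subtracted from right-hand side.

Taken at B3LYP/def2-SVP, the reaction energy is -45.9 kcal/mol in the (methoxycarbonyl)methyl member's case and -47.3 kcal/mol in the difluoromethyl member's; the difluoromethyl member's reaction energy is the lower of the two, by 1.4 kcal/mol.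

The (methoxycarbonyl)methyl member has a reaction energy of -53.1 kcal/mol at B3LYP-D3(BJ)/def2-SVP, the difluoromethyl member one of -53.4 kcal/mol; the two differ by 0.3 kcal/mol: too close to call.

The difference, the difluoromethyl member's reaction energy less the (methoxycarbonyl)methyl member's, is what a formal exchange would cost or give: the difluoromethyl member's reaction forwards together with the (methoxycarbonyl)methyl member's backwards.

The step from B3LYP/def2-SVP to B3LYP-D3(BJ)/def2-SVP changes the reaction energy of the (methoxycarbonyl)methyl member by -7.2 kcal/mol and that of the difluoromethyl member by -6.1 kcal/mol; with its sign, the difference is -1.4 kcal/mol before and -0.3 kcal/mol after the change, 1.1 kcal/mol apart.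

In this class, where 482 pairs of 461 reactions are counted, 0.6 kcal/mol is the median size of a difference's change, 6.6 kcal/mol that of a reaction energy's shift; in eight pairs out of ten the change is 1.2 kcal/mol or less; a lower member is named at B3LYP/def2-SVP in 345 pairs; at B3LYP-D3(BJ)/def2-SVP that member stays lower in 291, gives way in 1, and the call is too close in 53; the pairs counted for the class include this pair.

Looking ahead to the next pair of this class, no correction is applied: the difference at B3LYP/def2-SVP is taken over at B3LYP-D3(BJ)/def2-SVP, and eight times out of ten that misses by 1.2 kcal/mol or less; the ranking is kept in 291 of 345 ranked pairs; for a single reaction energy the median shift is 6.6 kcal/mol: at least twice a difference's 0.6 kcal/mol; whether either level is right in itself, these counts do not say.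

The rule, applied to this pair, misses by 1.1 kcal/mol, within the 1.2 kcal/mol allowed; at B3LYP/def2-SVP the lower reaction energy belongs to the difluoromethyl member; at B3LYP-D3(BJ)/def2-SVP the call is too close.

How often such an estimate holds was counted on some computed cases of the class; for further cases it may hold less often.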